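Which number deserves the name of barrier for the step below, given that one saddle point can be quoted in several ways?

As drawn, `C(C[CH:8]=[CH2:5])C/[CH:2]=[C:3](\C1CC1)[CH:7]=[CH2:1]>>C1C[C@H:8]2[CH2:5][CH2:1][CH:7]=[C:3](C3CC3)[C@H:2]2C1` has a chain of three methylene groups on C2 that ends at C8, and a cyclopropyl group on C3, the neighbour of C2. C1 and C5 are terminal methylene carbons. In the reactant, C2-C3 and C7-C1 are double bonds linked through C3-C7, and C8-C5 is a third double bond at the far end of the chain. C2-C8 forms and C1-C5 forms. C3-C7 rises to a double bond, while C2-C3, C7-C1 and C8-C5 each drop to a single bond. The product as drawn is a six-membered ring fused to a five-membered ring, and it still carries the cyclopropyl group. The ring fusion at the saddle point is cis.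

The step drawn here, read from left to right, is an intramolecular Diels-Alder reaction.

How high does the saddle point lie? What becomes of that height as one kind of energy gives way to the next? And from which minimum does the count begin?

What follows is electronic energy at ωB97M-V/def2-TZVP on geometries from B3LYP-D3(BJ)/def2-SVP in the gas phase, with each barrier counted from the reactant at its lowest located minimum, wherever nothing else is named. The calculation gives the step a barrier that comes to 27.7 kcal/mol above the reactant at its lowest located minimum, in electronic energy at ωB97M-V/def2-TZVP//B3LYP-D3(BJ)/def2-SVP in the gas phase. The next kind of energy gives it a barrier that comes to 28.4 kcal/mol above the reactant at its lowest located minimum, in electronic energy with zero-point energy at ωB97M-V/def2-TZVP//B3LYP-D3(BJ)/def2-SVP in the gas phase. For enthalpy, the step has a barrier that comes to 27.0 kcal/mol above the reactant at its lowest located minimum, in enthalpy at ωB97M-V/def2-TZVP//B3LYP-D3(BJ)/def2-SVP in the gas phase. For free energy, it has a barrier that comes to 31.0 kcal/mol above the reactant at its lowest located minimum, in free energy (harmonic, 1 atm) at ωB97M-V/def2-TZVP//B3LYP-D3(BJ)/def2-SVP in the gas phase.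

The treatment of low modes after Grimme places the entropy of each vibration between that of a harmonic oscillator and that of a free rotor, the softer the vibration the closer to the rotor, while zero-point energy and enthalpy stay harmonic. With this treatment the step has a barrier that comes to 30.2 kcal/mol above the reactant at its lowest located minimum, in free energy (low modes after Grimme, 1 atm) at ωB97M-V/def2-TZVP//B3LYP-D3(BJ)/def2-SVP in the gas phase.

The standard state is the last thing to change. The harmonic treatment then gives a barrier that comes to 31.0 kcal/mol above the reactant at its lowest located minimum, in free energy (harmonic, 1 M) at ωB97M-V/def2-TZVP//B3LYP-D3(BJ)/def2-SVP in the gas phase. The treatment after Grimme gives a barrier that comes to 30.2 kcal/mol above the reactant at its lowest located minimum, in free energy (low modes after Grimme, 1 M) at ωB97M-V/def2-TZVP//B3LYP-D3(BJ)/def2-SVP in the gas phase.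

From where is the barrier counted? The minimum at the reactant end of the path is a starting point of its own. The step has a barrier that comes to 24.9 kcal/mol above the minimum at the reactant end of the path, in electronic energy at ωB97M-V/def2-TZVP//B3LYP-D3(BJ)/def2-SVP in the gas phase.

Where does the step lead? The step has a reaction energy that comes to -40.0 kcal/mol between the minima at the two ends of the path, in electronic energy at B3LYP-D3(BJ)/def2-SVP in the gas phase. It also has a reaction energy that comes to -42.5 kcal/mol between the minima at the two ends of the path, in electronic energy at ωB97M-V/def2-TZVP//B3LYP-D3(BJ)/def2-SVP in the gas phase.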